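`N#Cc1cccc([C:3]#[N+:2][O-:8])c1.CC/[CH:4]=[CH:6]/C=O`

I start with what is drawn. Every member has the same three-atom unit: C3 joined to N2, and N2 joined to O8. C3 carries the group that varies. The partner is the same in all nine members, an enal with an ethyl group on C4 and an aldehyde group on C6. I write one member out in full, the 3-cyanophenyl member: `N#Cc1cccc([C:3]#[N+:2][O-:8])c1.CC/[CH:4]=[CH:6]/C=O>>CC[C@@H:4]1[C:3](c2cccc(C#N)c2)=[N:2][O:8][C@H:6]1C=O`.

Now the bonds. Two bonds form, C3-C4 and O8-C6. C4-C6 drops to a single bond. The drawn C3-N2 triple bond becomes a double bond in the product ring. At the transition state the reacting atoms form a ring of five atoms.

What differs sits directly on C3. I sort the members by what is drawn there. One member, `C[Si](C)(C)[C:3]#[N+:2][O-:8]`, has silicon on C3, in a trimethylsilyl group. The other eight have a phenyl ring on C3. I make three groups of these. In the 2-fluorophenyl and 2-chlorophenyl members, such as `[O-:8][N+:2]#[C:3]c1ccccc1Cl`, the halogen stands next to the ring carbon that bears C3. The 3-cyanophenyl, 3-chlorophenyl, 3-fluorophenyl and 3-nitrophenyl members have their group one ring position farther out. The 4-fluorophenyl and 4-nitrophenyl members, such as `O=[N+]([O-])c1ccc(C#[N+][O-])cc1`, have it straight across the ring.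

Before any number, I go through what a forecaster expected from these drawings. The forecaster judged the enal to be strongly electron-poor. It reasoned that the filled orbital of the dipole would meet the empty orbital of the enal. The forecaster expected that a group lowering that filled orbital would raise the barrier. It also thought that conjugation lost as the linear dipole bends would count.

The forecaster expected that the trimethylsilyl member would have the lowest barrier, since it would have no ring to conjugate with and a higher filled orbital. The forecaster expected that the 2-chlorophenyl member would come next, because a twisted ring would have less conjugation to give up; this premise is mistaken, since the starting dipole is linear and the ring cannot twist out of conjugation with it. It thought that the 4-fluorophenyl member would follow, with a nearly neutral ring. The forecaster expected that the mildly withdrawing and, on the same mistaken premise, less twisted 2-fluorophenyl member would come after that. It reasoned that the 3-chlorophenyl and then the 3-fluorophenyl member would follow, since both rings would withdraw inductively. The forecaster expected that the 3-cyanophenyl member and then the 3-nitrophenyl member would stand above those. It reasoned that the 4-nitrophenyl member would have the highest barrier, since its group would lower the filled orbital the most.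

I need a convention for the energies. The level is ωB97M-V/def2-TZVP//B3LYP-D3(BJ)/def2-SVP in the gas phase and the energies are given in electronic energy, unless something else is named; a barrier is counted from the separated molecules.

Now the barriers of all nine. The blind forecast that the barriers would rise in the order the trimethylsilyl member, the 2-chlorophenyl member, the 4-fluorophenyl member, the 2-fluorophenyl member, the 3-chlorophenyl member, the 3-fluorophenyl member, the 3-cyanophenyl member, the 3-nitrophenyl member and the 4-nitrophenyl member does not hold: in rising order of the barrier in electronic energy above the separated molecules at ωB97M-V/def2-TZVP//B3LYP-D3(BJ)/def2-SVP in the gas phase: the 2-chlorophenyl member, 12.2 kcal/mol, and the 3-nitrophenyl member, 12.7 kcal/mol, and the 3-cyanophenyl member, 13.0 kcal/mol, and the 4-nitrophenyl member, 13.0 kcal/mol, and the 2-fluorophenyl member, 13.1 kcal/mol, and the 3-chlorophenyl member, 13.1 kcal/mol, and the 3-fluorophenyl member, 13.2 kcal/mol, and the 4-fluorophenyl member, 13.2 kcal/mol, about the same; the trimethylsilyl member, 18.7 kcal/mol. The whole spread comes to a range of 6.5 kcal/mol between the lowest and the highest value of the barrier in electronic energy above the separated molecules at ωB97M-V/def2-TZVP//B3LYP-D3(BJ)/def2-SVP in the gas phase in the series.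

Which other quantity changes from member to member? I go to the geometry, one quantity at a time. Bond orders are Wiberg bond orders in the IAO basis and charges are IAO charges, at B3LYP-D3(BJ)/def2-SVP. How far along is the saddle point? The transition state is early in all nine members.

My next quantity is the distance between C3 and C4. In rising order of the length of C3-C4 at the transition state: the trimethylsilyl member, 2.02 Å; the 2-chlorophenyl member, 2.08 Å; the 2-fluorophenyl member, 2.13 Å, and the 3-chlorophenyl member, 2.14 Å, and the 4-fluorophenyl member, 2.14 Å, and the 3-cyanophenyl member, 2.15 Å, and the 3-fluorophenyl member, 2.15 Å, and the 3-nitrophenyl member, 2.15 Å, and the 4-nitrophenyl member, 2.16 Å, about the same.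

Then the other new bond, in two members. The 2-chlorophenyl member has an O8-C6 distance of 2.35 Å at the transition state of the 2-chlorophenyl member. C3-C4 is further along than O8-C6 at the transition state of the 2-chlorophenyl member. The optimised structure of the trimethylsilyl member has an O8-C6 distance of 2.32 Å at the transition state of the trimethylsilyl member. At the transition state of the trimethylsilyl member, O8-C6 is less advanced than C3-C4. For a ring-bearing member with its group farther out, I take the 3-nitrophenyl member, with an O8-C6 distance of 2.41 Å at the transition state of the 3-nitrophenyl member.

Now a charge. The atom to ask about is C3, the one that bears the group that varies. In rising order of the charge on C3 at the transition state: the trimethylsilyl member, -0.24 e; the 2-chlorophenyl member, 0.04 e, and the 2-fluorophenyl member, 0.04 e, and the 3-chlorophenyl member, 0.04 e, and the 3-cyanophenyl member, 0.04 e, and the 3-fluorophenyl member, 0.04 e, and the 3-nitrophenyl member, 0.04 e, and the 4-fluorophenyl member, 0.04 e, and the 4-nitrophenyl member, 0.04 e, about the same.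

I also check O8. The 4-nitrophenyl member carries a charge of -0.27 e on O8 at the transition state of the 4-nitrophenyl member. The trimethylsilyl member carries a charge of -0.29 e on O8 at the transition state of the trimethylsilyl member.

My final quantity is the reaction energy, and I take four members. The calculation arrives at a reaction energy for the 2-chlorophenyl member of -43.8 kcal/mol in electronic energy between the separate, relaxed molecules of the two sides at ωB97M-V/def2-TZVP//B3LYP-D3(BJ)/def2-SVP in the gas phase. Beside it stands a reaction energy for the trimethylsilyl member of -29.7 kcal/mol in electronic energy between the separate, relaxed molecules of the two sides at ωB97M-V/def2-TZVP//B3LYP-D3(BJ)/def2-SVP in the gas phase. Among the ring-bearing members there is a reaction energy for the 4-fluorophenyl member of -46.0 kcal/mol in electronic energy between the separate, relaxed molecules of the two sides at ωB97M-V/def2-TZVP//B3LYP-D3(BJ)/def2-SVP in the gas phase. Then comes a reaction energy for the 3-nitrophenyl member of -47.3 kcal/mol in electronic energy between the separate, relaxed molecules of the two sides at ωB97M-V/def2-TZVP//B3LYP-D3(BJ)/def2-SVP in the gas phase.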